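`[cH:2]1[c:10](-[c:6]2[cH:1]ccc([c:11]2[Cl:7])Cl)[c:4]([NH2:5])nc2cc(N(C)C)ccc21`

The part that moves in this molecule is the single bond C6-C10, the link between a dichlorophenyl ring and a quinoline that carries an amino group and a dimethylamino group: `[cH:2]1[c:10](-[c:6]2[cH:1]ccc([c:11]2[Cl:7])Cl)[c:4]([NH2:5])nc2cc(N(C)C)ccc21`. What happens here is a rotation around the bond linking two aromatic rings, through the flat form. Next to the axis, C11 bears a chlorine, C1 bears a hydrogen, C4 bears an amino group and C2 bears a hydrogen. The second chlorine sits on the carbon beside C11, and the dimethylamino group sits on the benzene ring of the quinoline, far from the link. The source of energies and coordinates is a neural network potential, OrbMol v2. Going through the plane brings C11 past C2 and C1 past C4. The passage with C11 facing C4 was not computed.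

The forecaster looked at the ortho neighbours and saw one heavy group on the aryl ring, the chlorine on C11, held in place by a second chlorine beside it. The forecaster judged the flat form to be the kinder of the available pairings, with chlorine passing H2 and H1 passing the amino group, and reasoned that heavy groups never met, which made this look like the anti passage of a biaryl with ortho groups on both rings and not a tightly locked system. The chlorine against H2 seemed the worse contact, as the neighbouring chlorine stopped it bending away, while H1 against N5 seemed cheaper, as the amino group could pyramidalise and tilt its hydrogens aside. At the saddle point, the forecaster thought, C6-C10 would stretch and the rings would bow and splay to ease both contacts. Conjugation regained in the flat form seemed to pay back only a little. That placed the barrier above a case with a single ortho chlorine and well below a hindered atropisomer. For the start, the forecaster pictured the rings well twisted, with chlorine and the amino group pushing toward perpendicular, and with residual conjugation and a weak attraction between H5 and the aryl face holding them a little short of it.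

Now to the calculation. The potential was fitted to ωB97M-V in def2-TZVPD. The twist of one ring against the other goes from about 70° at the outset to 6° at the top and to about 85° at the finish. The forecast of 70° for the twist at the start met the computed value. Keep the drawing beside you for the next numbers, and follow the labels around the link. At the top the torsion C11-C6-C10-C4 comes to 173°. C6-C10 measures 1.51 Å at the top, against 1.49 Å at the outset and 1.49 Å at the finish. The angle C6-C10-C4 goes from 121° at the outset to 125° at the top and to 121° at the finish. Then turn to the edges of the rings. Where C11 passes C2, the nearest approach is Cl7···H2 at 2.25 Å. On the edge where C1 faces C4, the closest contact at the top is H1···H5 at 1.84 Å. The group joined through C4-N5 turns as well. The zero is the starting form, in gas-phase electronic energy, unless noted. The passage costs a barrier of 17.9 kcal/mol in electronic energy and a barrier of 19.5 kcal/mol in free energy at 298 K, low modes treated after Grimme. The path was traced from a single initial conformer. The end minus the start comes to 0.0 kcal/mol in electronic energy, and the two count as level. The free energy of the step at 298 K comes to -0.1 kcal/mol. Last, the verdict on the barrier. The guess for the barrier in electronic energy, 10.5 kcal/mol, turned out 7.4 kcal/mol too low.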